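What sits on the reacting atoms? In `CN(C)/[C:5](=[N:4]/[H])[C:8](=O)O` the carbon C5 carries three things: the dimethylamino group, the imine nitrogen N4 with its hydrogen H4, and the carboxyl carbon C8 of the acid group. The other reactant, `[CH2:7]=[CH2:2]`, is ethene, whose carbons C2 and C7 bear only hydrogens.

Which bonds have to change? The products are `CN(C)[C:5]#[N:4]` and `O=[C:8](O)[CH2:2][CH3:7]`. C7-H4 forms and C2-C8 forms, while H4-N4 breaks and C8-C5 breaks. The reacting atoms H4, N4, C5, C8, C2 and C7 make up a ring of six atoms at the saddle point.

What would one expect from the structures alone? The forecaster reasoned that handing over a carboxyl carbon should be harder than handing over a hydrogen, because that carbon would have to be partly bonded to both C5 and C2. It reasoned that ethene carries no helping group, and it expected the climb to be steep for these reasons. The forecaster thought the amino lone pair would weaken C8-C5, but that it would also stabilise the reactant. The forecaster judged the carbon transfer to be the costly event, so it expected C8-C5 to be strongly stretched. It reasoned that H4 is not very acidic and that C7 would become basic only once C2 begins to bind C8, so H4-N4 should be stretched only a little. The forecaster concluded that C8-C5 would be the further broken of the two at the saddle point.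

The RGD1 data set gives the saddle point and the energies: electronic energies at B3LYP-D3/TZVP in the gas phase, each side as the set optimised it, each molecule on its own. Ours, on the set's geometries, are the bond orders (Wiberg, IAO basis) and the IAO charges, at B3LYP-D3(BJ)/def2-SVP. The set assigned the saddle point to this reaction with a trained classifier, and it reports no path followed from it at a DFT level.

How long are the four bonds at the saddle point? The optimised structure has lengths of 1.44 Å for C7-H4 and 1.71 Å for C2-C8 and 1.15 Å for H4-N4 and 1.91 Å for C8-C5 at the transition state. For the bond to hydrogen, the forecast of 1.20 Å for H4-N4 came out 0.05 Å too long, which counts as a hit. The forecast of 2.05 Å for C8-C5 came out 0.14 Å too long, which counts as a hit.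

How far has each bond come? On the two new bonds: C2-C8 has made 73% of its change in bond order, and C7-H4 has made 31% of its change in bond order. At the transition state, C7-H4 is less advanced than C2-C8. On the two bonds of the amidine: C8-C5 has made 47% of its change in bond order at the transition state, and H4-N4 has made 34% of its change in bond order. C2-C8 is further along than C8-C5 at the transition state. Now the two breaking bonds side by side. The blind forecast that C8-C5 would be further along than H4-N4 at the transition state has the numbers leaning in its favour: they put C8-C5 ahead, though not by enough on every measure for a firm call.

Which side does the saddle point look like? On average the four forming and breaking bonds stand at 46% of their change in bond order at the transition state, and the transition state is central.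

How high is the climb? The calculation finds a 56.6 kcal/mol barrier above the separate reactants. As to the height, the blind forecast of 50.0 kcal/mol for the barrier came out 6.6 kcal/mol too low.

How do the two sides compare? The step has a reaction energy that comes to -18.7 kcal/mol. The way back meets a reverse barrier above the separate products that comes to 75.3 kcal/mol. A second calculation, at the more reliable ωB97M-V/def2-TZVP//B3LYP-D3(BJ)/def2-SVP and with each molecule at its lowest located minimum, gives this step a forward barrier of 66.9 kcal/mol.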